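`C[C:3]#[CH:4].COC(=O)C[S:8][OH:9]>>COC(=O)C[S@@:8]([C:3](C)=[CH2:4])=[O:9]`

`C[C:3]#[CH:4].C1CCC([S:8][OH:9])C1>>C[C:3](=[CH2:4])[S@:8](C1CCCC1)=[O:9]`

As drawn, from left to right, either reaction is a syn addition of a sulfenic acid to an alkyne over five centres, giving the vinyl sulfoxide.

The single change between the two structures is the group on S8. In the (methoxycarbonyl)methyl member, S8 carries a methylene carbon that bears a methyl ester. In the cyclopentyl member, S8 carries a carbon of a saturated carbocycle. That ring has five carbon atoms. Each group is attached directly to S8, an atom that gains a bond in the reaction, and no atom of either group gains or loses a bond itself. The other reactant in both members is propyne: C3 bears the methyl group, C4 bears the terminal hydrogen, and a triple bond joins the two. Each sulfenic acid has S8 bonded to O9, and O9 bonded to H9. The same bonds change in both members: C4-H9 forms, C3-S8 forms, and O9-H9 breaks. C4-C3, drawn triple in propyne, stands double in the product, and S8-O9 goes from single to double as drawn. The products are vinyl sulfoxides: S8 bears O9, its original group and C3, while C3 bears the methyl group and is doubly bonded to C4, a terminal methylene that holds the former H9.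

The numbers compared are electronic energies at B3LYP-D3(BJ)/def2-SVP; a barrier means, for both members, the height above the separated molecules; at 1.0 kcal/mol or less a gap counts as too close to call; no structure is optimised anew in the solvent model: the geometries are the gas-phase ones.

In the gas phase one finds a barrier of 8.8 kcal/mol for the (methoxycarbonyl)methyl member and of 7.5 kcal/mol for the cyclopentyl member: the cyclopentyl member has the lower barrier, by 1.3 kcal/mol.

The (methoxycarbonyl)methyl member comes to a barrier of 10.7 kcal/mol in a conductor-like polarizable continuum model of acetonitrile, the cyclopentyl member to one of 10.2 kcal/mol; at 0.5 kcal/mol apart the two are too close to call.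

Going from the gas phase to the conductor-like model of acetonitrile, the barrier of the (methoxycarbonyl)methyl member moves by +1.9 kcal/mol, that of the cyclopentyl member by +2.7 kcal/mol; the gap, the cyclopentyl member's barrier less the (methoxycarbonyl)methyl member's, goes from -1.3 kcal/mol to -0.5 kcal/mol: a move of 0.8 kcal/mol.

Over 212 counted pairs, made of 169 reactions of this class, by size, the median move is 2.8 kcal/mol for a barrier and 0.3 kcal/mol for a gap, and eight gaps of ten move by 0.8 kcal/mol or less; where the gap is called in the gas phase, in 99 pairs, the order holds in the conductor-like model of acetonitrile in 84, turns in none and is too close to call in 15; this pair is one of those counted.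

When a further pair of the class is taken up, carry the gap over from the gas phase to the conductor-like model of acetonitrile unchanged and allow 0.8 kcal/mol, which covers eight cases of ten; the barriers themselves move at least twice as far: 2.8 kcal/mol in the median against 0.3 kcal/mol; none of these numbers says how accurate the continuum model is.

For this pair the gap's move is 0.8 kcal/mol: within the 0.8 kcal/mol that covers eight cases of ten; the order of the two is called in the gas phase and too close to call in the conductor-like model of acetonitrile.

How often such an estimate holds was counted on some computed cases of the class; for further cases it may hold less often.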